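`c1ccc([C:9]#[N+:2][CH2-:4])cc1.c1cc([C:5]#[CH:3])co1>>c1ccc([C:9]2=[N:2][CH2:4][CH:3]=[C:5]2c2ccoc2)cc1`

`O=[N+]([O-])c1ccc([C:9]#[N+:2][CH2-:4])cc1.c1cc([C:5]#[CH:3])co1>>O=[N+]([O-])c1ccc([C:9]2=[N:2][CH2:4][CH:3]=[C:5]2c2ccoc2)cc1`

Read from left to right, both reactions drawn here are of one class: each is a 1,3-dipolar cycloaddition of a nitrile ylide to an alkyne.

One change separates the two drawings: the phenyl member has a plain phenyl ring on C9, and the 4-nitrophenyl member has a phenyl ring with a nitro group on that same atom. Everything else is identical. C9 gains a bond in the reaction, so the changed aryl group sits directly on a reacting atom. The nitro group itself is bonded to no reacting atom; it stands across the ring from the carbon attached to C9.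

Now the molecules. In each nitrile ylide, C9 is triply bonded to N2, N2 carries a formal plus charge, and C4, a methylene end on N2, carries a formal minus charge. The partner is the same in both members: a furan ring with an ethynyl group on a ring carbon not bonded to the ring oxygen. C5 is the alkyne carbon attached to the furan ring, and C3 is the terminal alkyne carbon, with one hydrogen.

Two bonds form in both members: C9-C5 and C4-C3. No bond breaks as drawn. C5-C3, a triple bond in the alkyne, is a double bond in the product. The carbon-nitrogen triple bond of the ylide is also drawn double there.

Each product holds a five-membered ring with one nitrogen and two double bonds. The ring runs C9, N2, C4, C3, C5 and back to C9. C9 keeps its aryl group, and C5 keeps the furan ring.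

Two barriers that lie 1.0 kcal/mol or less apart count as too close to call; either member's barrier starts from the separated molecules; both media are asked on one set of geometries, optimised in the gas phase; electronic energy and the level B3LYP-D3(BJ)/def2-SVP hold for every barrier here.

The phenyl member's barrier stands at 4.6 kcal/mol and the 4-nitrophenyl member's at 3.2 kcal/mol in the gas phase; the 4-nitrophenyl member's is the lower by 1.4 kcal/mol.

In a conductor-like polarizable continuum model of toluene one finds a barrier of 5.6 kcal/mol for the phenyl member and of 4.0 kcal/mol for the 4-nitrophenyl member, a gap of 1.6 kcal/mol with the 4-nitrophenyl member as the lower.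

Set against the gas phase, the conductor-like model of toluene moves the phenyl member's barrier by +1.0 kcal/mol and the 4-nitrophenyl member's by +0.8 kcal/mol; the gap between the two, counted as the 4-nitrophenyl member's barrier less the phenyl member's, changes from -1.4 kcal/mol to -1.6 kcal/mol, by 0.2 kcal/mol.

With 136 pairs of 153 reactions of this class counted, the sizes of the moves have these medians: 1.0 kcal/mol for a barrier, 0.3 kcal/mol for a gap; for eight of ten gaps the move is 0.5 kcal/mol or less; of the 99 pairs whose gap is called in the gas phase, the order is kept in the conductor-like model of toluene by 94, turned round by none and too close to call for 5; this pair is one of those counted.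

Where a further pair of the class comes in, the gap in the gas phase carries over to the conductor-like model of toluene as it is, within 0.5 kcal/mol in eight cases of ten; against a gap's 0.3 kcal/mol, a barrier's own median move is 1.0 kcal/mol: twice as much or more; these numbers are on the change of medium alone, not on how true the continuum model is.

Worked on this pair: a move of 0.2 kcal/mol, within the 0.5 kcal/mol that eight of ten keep; the pair's order holds: the 4-nitrophenyl member has the lower barrier in the gas phase and in the conductor-like model of toluene.

How often such an estimate holds was counted on some computed cases of the class; for further cases it may hold less often.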